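`C[C:1]#[C:3]C.Fc1c(F)c(F)c([S:9][OH:2])c(F)c1F>>C/[CH:1]=[C:3](\C)[S@:9](c1c(F)c(F)c(F)c(F)c1F)=[O:2]`

`C[C:1]#[C:3]C.CC[S:9][OH:2]>>CC[S@@:9](/[C:3](C)=[CH:1]/C)=[O:2]`

The pair shown is made of two reactions of a single class: from left to right as drawn, a syn addition of a sulfenic acid to an alkyne over five centres, giving the vinyl sulfoxide each time.

One thing changes between the two drawings: the group on S9, a pentafluorophenyl ring in the pentafluorophenyl member and an ethyl chain in the ethyl member. On the left-hand side of each reaction I have two molecules. One is an alkyne, with C1 and C3 as its triple-bonded carbons and a methyl group on each. The other is a sulfenic acid, where S9 carries the varied group and O2, and O2 carries H2. On the right-hand side there is one molecule, the vinyl sulfoxide.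

Reading across, the right-hand side has two bonds that the left-hand side lacks, C1-H2 and C3-S9. One bond is gone, O2-H2. C1-C3 goes from a triple bond to a double bond, and the sulfur-oxygen bond, single on the left, is drawn double on the right.

The varied group is bonded directly to S9 on both sides, and S9 is an atom whose bonds change. In the pentafluorophenyl member a ring carbon is the atom on S9, and the five fluorines sit on the other five ring carbons, away from S9. In the ethyl member a methylene carbon is the atom on S9, and the methyl end stands one atom away from it. On the right-hand side S9 also carries C3, which places the group one atom from C3.

The four numbers rest on the structures optimised at B3LYP-D3(BJ)/def2-SVP; both reaction energies are defined alike: the difference between the separate, relaxed molecules of the two sides, with the left-hand side subtracted; only the level changes; the reaction energies stay electronic and in the gas phase; which member has the lower, that is the more negative, reaction energy is said only for differences above 1.0 kcal/mol.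

The pentafluorophenyl member has a reaction energy of -19.6 kcal/mol at M06-2X/def2-TZVP, the ethyl member one of -24.3 kcal/mol: the ethyl member is lower in reaction energy by 4.7 kcal/mol.

The pentafluorophenyl member's reaction energy at ωB97M-V/def2-TZVP amounts to -23.7 kcal/mol, the ethyl member's to -27.6 kcal/mol; the ethyl member's reaction energy is the lower of the two, by 3.9 kcal/mol.

The difference, the ethyl member's reaction energy less the pentafluorophenyl member's, is what a formal exchange would cost or give: the ethyl member's reaction forwards together with the pentafluorophenyl member's backwards.

From M06-2X/def2-TZVP to ωB97M-V/def2-TZVP, -4.1 kcal/mol is the shift of the pentafluorophenyl member's reaction energy and -3.3 kcal/mol that of the ethyl member's; the difference reads -4.7 kcal/mol at M06-2X/def2-TZVP and -3.9 kcal/mol at ωB97M-V/def2-TZVP and so changes by 0.8 kcal/mol.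

For this class the count runs over 217 pairs, which draw on 172 reactions: 0.2 kcal/mol is the median size of a difference's change, 2.9 kcal/mol that of a reaction energy's shift; in eight pairs out of ten the change is 0.6 kcal/mol or less; a lower member is named at M06-2X/def2-TZVP in 139 pairs; at ωB97M-V/def2-TZVP that member stays lower in 132, gives way in none, and the call is too close in 7; this pair was itself counted.

In the case of one more pair from this class, no correction is applied: the difference at M06-2X/def2-TZVP is taken over at ωB97M-V/def2-TZVP, and eight times out of ten that misses by 0.6 kcal/mol or less; in 132 of the 139 ranked pairs the lower member stays the same; one reaction energy alone shifts by 2.9 kcal/mol in the median, at least double the 0.2 kcal/mol of a difference; whether either level is right in itself, these counts do not say.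

For this pair the rule is off by 0.8 kcal/mol, a miss outside the 0.6 kcal/mol that covers eight pairs in ten; and the ethyl member keeps the lower reaction energy from M06-2X/def2-TZVP to ωB97M-V/def2-TZVP.

How often such an estimate holds was counted on some computed cases of the class; for further cases it may hold less often.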